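`[CH2:2]=[N+:3]=[N-:6].COC(OC)[CH:7]=[C:5](C)C>>COC(OC)[C@H:7]1[N:6]=[N:3][CH2:2][C:5]1(C)C`

`[CH2:2]=[N+:3]=[N-:6].CC(C)C[CH:7]=[C:5](C)C>>CC(C)C[C@@H:7]1[N:6]=[N:3][CH2:2][C:5]1(C)C`

As drawn, from left to right, either reaction is a 1,3-dipolar cycloaddition of a diazo compound to an alkene.

What stays the same in both reactions is diazomethane: a methylene carbon, C2, joined to the central nitrogen N3, which carries the positive charge, and then to the end nitrogen N6, which carries the negative one. The alkene partner also shares its core, a double bond C5-C7. C5 carries two methyl groups, and C7 carries one hydrogen and the group that varies.

In both reactions, C2-C5 and N6-C7 form as new bonds. C2-N3 drops to a single bond, and C5-C7 drops to a single bond. No bond breaks outright.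

The one change is the group on C7. In the dimethoxymethyl member, it is a carbon carrying one hydrogen and two methoxy groups. In the isobutyl member, it is a methylene joined to a carbon carrying two methyl groups. Either group stands directly on C7, a reacting atom that gains the bond to N6.

Each product is a neutral five-membered ring running C2, N3, N6, C7, C5, with the two nitrogens double-bonded to each other. The ring keeps the two methyl groups on C5 and the varied group on C7.

Which barrier is the lower is said only for gaps over 1.0 kcal/mol; the two barriers have the same kind of zero: the separated molecules; both media use one set of geometries, optimised in the gas phase; the kind of energy and the level stay the same throughout: electronic energy, at B3LYP-D3(BJ)/def2-SVP.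

In the gas phase, the dimethoxymethyl member has a barrier of 13.6 kcal/mol and the isobutyl member one of 17.4 kcal/mol, a gap of 3.8 kcal/mol with the dimethoxymethyl member as the lower.

The barriers in a conductor-like polarizable continuum model of toluene are 14.3 kcal/mol for the dimethoxymethyl member and 18.0 kcal/mol for the isobutyl member; between the two lies a gap of 3.7 kcal/mol, the dimethoxymethyl member being the lower.

The barriers move by +0.7 kcal/mol for the dimethoxymethyl member and by +0.6 kcal/mol for the isobutyl member between the gas phase and the conductor-like model of toluene; the isobutyl member's barrier less the dimethoxymethyl member's makes a gap of +3.8 kcal/mol before the change and of +3.7 kcal/mol after, a move of 0.1 kcal/mol.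

For the 143 pairs counted in this class, which 163 reactions make up, the sizes of the moves have these medians: 0.5 kcal/mol for a barrier, 0.3 kcal/mol for a gap; for eight of ten gaps the move is 0.6 kcal/mol or less; of the 119 pairs with a called gap in the gas phase the order is the same in the conductor-like model of toluene for 118, the other way round for none and too close to call for 1; this pair is one of those counted.

With a further pair of the class in view, carry the gap over from the gas phase to the conductor-like model of toluene unchanged and allow 0.6 kcal/mol, which covers eight cases of ten; a single barrier moves further, though by less than twice as much: 0.5 kcal/mol in the median against 0.3 kcal/mol; the 0.6 kcal/mol comes from the spread of the gaps' moves and says nothing of the error of the continuum model.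

The gap of this pair moves by 0.1 kcal/mol, which lies within the 0.6 kcal/mol that covers eight cases of ten; the pair's order holds: the dimethoxymethyl member has the lower barrier in the gas phase and in the conductor-like model of toluene.

How often such an estimate holds was counted on some computed cases of the class; for further cases it may hold less often.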